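Question: for the ring opening `C1CC12[O:4][CH2:1][CH2:2]2>>C1CC1([O+:4]=[CH-:1])[CH3:2]`, how high is the barrier, and how much does the number move when the level of theory is changed on the same set of optimised structures?

Answer. Begin with the drawn structures. The reactant `C1CC12[O:4][CH2:1][CH2:2]2` holds two rings that share one carbon atom: a cyclopropane and a four-membered ring with the oxygen O4 in it. The shared carbon bears O4 on one side and the methylene carbon C2 on the other. C1 is the remaining member of the four-membered ring; it is bonded to O4 and to C2, and it carries H1. In the product `C1CC1([O+:4]=[CH-:1])[CH3:2]` the cyclopropane is still there, untouched, and the four-membered ring is gone. C2 has become a methyl group on the former spiro carbon, and C1 hangs on O4 alone, drawn with a negative formal charge next to a positive one on O4.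

Three bonds as drawn must therefore change in the same step. C2-C1 breaks, which opens the four-membered ring. C1-H1 breaks and C2-H1 forms, which carries the hydrogen from one carbon to its neighbour. At the saddle point the reacting atoms C1, C2 and H1 form a ring of three atoms.

What does this step cost, and where does the product lie against the reactant? A convention is needed for the energies: the level is B3LYP-D3(BJ)/def2-SVP in the gas phase and the energies are given in electronic energy, unless something else is named; a barrier is counted from the minimum at the reactant end of the path. The calculation gives an 85.9 kcal/mol barrier in electronic energy above the minimum at the reactant end of the path at B3LYP-D3(BJ)/def2-SVP in the gas phase. For the product side it gives a reaction energy of 46.0 kcal/mol in electronic energy between the minima at the two ends of the path at B3LYP-D3(BJ)/def2-SVP in the gas phase.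

What does the dispersion term contribute to the barrier? The calculation finds that at B3LYP-D3(BJ)/def2-SVP, in electronic energy, the D3(BJ) dispersion term moves the barrier, counted from the minimum at the reactant end of the path, by 0.6 kcal/mol, which counts as about the same. The reaction energy with the term left out is found as a reaction energy of 46.7 kcal/mol in electronic energy between the minima at the two ends of the path at B3LYP/def2-SVP//B3LYP-D3(BJ)/def2-SVP in the gas phase.

Which numbers come from the two other functionals with the triple-zeta basis set? As for the former of them, going from B3LYP-D3(BJ)/def2-SVP to M06-2X/def2-TZVP//B3LYP-D3(BJ)/def2-SVP, in electronic energy in the gas phase, moves the barrier, counted from the minimum at the reactant end of the path, by 1.0 kcal/mol, which counts as about the same. Its single points yield a reaction energy of 45.5 kcal/mol in electronic energy between the minima at the two ends of the path at M06-2X/def2-TZVP//B3LYP-D3(BJ)/def2-SVP in the gas phase. As for the latter, going from B3LYP-D3(BJ)/def2-SVP to ωB97M-V/def2-TZVP//B3LYP-D3(BJ)/def2-SVP, in electronic energy in the gas phase, moves the barrier, counted from the minimum at the reactant end of the path, by 0.3 kcal/mol, which counts as about the same. The calculation there gives a reaction energy of 45.2 kcal/mol in electronic energy between the minima at the two ends of the path at ωB97M-V/def2-TZVP//B3LYP-D3(BJ)/def2-SVP in the gas phase.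

Placed side by side as the calculation gives them, on the geometries optimised at B3LYP-D3(BJ)/def2-SVP, the saddle point's and those of the minima on both sides, the barrier in electronic energy above the minimum at the reactant end of the path in the gas phase comes to 86.5 kcal/mol at B3LYP/def2-SVP, 86.8 kcal/mol at M06-2X/def2-TZVP, 86.1 kcal/mol at ωB97M-V/def2-TZVP and 85.9 kcal/mol at B3LYP-D3(BJ)/def2-SVP.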